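`COc1ccc([C:7](=[O:6])[CH2:4][B:3](C)C)cc1>>COc1ccc([C:7]([O:6][B:3](C)C)=[CH2:4])cc1`

`COc1ccccc1[C:7](=[O:6])[CH2:4][B:3](C)C>>COc1ccccc1[C:7]([O:6][B:3](C)C)=[CH2:4]`

As drawn, from left to right, either reaction is a 1,3-shift of boron from carbon to oxygen in an alpha-boryl ketone.

A single change separates the two structures: the position of the methoxy group on the benzene ring. In the 4-methoxyphenyl member the ring carbon bearing that group lies opposite the ring carbon bonded to C7; in the 2-methoxyphenyl member it is adjacent to that ring carbon. Each reactant is a ketone. C7 carries the aryl ring, is double-bonded to O6 and is singly bonded to the methylene carbon C4, and C4 carries B3, a boron atom with two methyl groups. In both reactions B3-O6 forms and B3-C4 breaks. C4-C7 rises to a double bond and C7-O6 drops to a single bond. The aryl group is attached directly to C7, which stands next to C4 and O6, the two atoms that exchange the bond to boron. The methoxy group lies further off, on the ring of that aryl group, and it stays as it is from reactant to product. Each product has C4 as a terminal methylene group double-bonded to C7, and C7 also carries the aryl ring and O6, which now bears the dimethylboryl group.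

The geometries come from B3LYP-D3(BJ)/def2-SVP for both kinds of energy, the harmonic frequencies from the same level; the zero of both barriers is the reactant at its lowest located minimum; the level and the medium stay the same throughout: B3LYP-D3(BJ)/def2-SVP, in the gas phase; gaps of 1.0 kcal/mol or less are left uncalled; for the free energies every molecule counts as an ideal gas at 1 atm and 298.15 K.

The barriers in electronic energy are 8.3 kcal/mol for the 4-methoxyphenyl member and 13.0 kcal/mol for the 2-methoxyphenyl member, a gap of 4.7 kcal/mol with the 4-methoxyphenyl member as the lower.

In free energy one finds a barrier of 10.3 kcal/mol for the 4-methoxyphenyl member and of 12.2 kcal/mol for the 2-methoxyphenyl member: the two lie 1.9 kcal/mol apart, and the 4-methoxyphenyl member has the lower barrier.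

The barriers move by +2.0 kcal/mol for the 4-methoxyphenyl member and by -0.8 kcal/mol for the 2-methoxyphenyl member between electronic energy and free energy; taken as the 2-methoxyphenyl member's barrier less the 4-methoxyphenyl member's, the gap is +4.7 kcal/mol in electronic energy and +1.9 kcal/mol in free energy, a move of 2.8 kcal/mol.

Taking the counted pairs of the class together, 30 pairs of 35 reactions, barriers move by 1.4 kcal/mol in the median, gaps by 1.0 kcal/mol, each taken without its sign; in eight of ten pairs the gap moves by 2.0 kcal/mol at most; taken over the 23 pairs whose gap is called in electronic energy: the same order in free energy in 19, the other order in none, too close to call in 4; this pair is among those counted.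

If a further pair of this class is in question, the gap in electronic energy carries over to free energy as it is, within 2.0 kcal/mol in eight cases of ten; against a gap's 1.0 kcal/mol, a barrier's own median move is 1.4 kcal/mol: more, but not twice as much; the 2.0 kcal/mol comes from the spread of the gaps' moves and says nothing of the error of the harmonic treatment.

For this pair the gap's move is 2.8 kcal/mol: beyond the 2.0 kcal/mol that covers eight cases of ten; the pair's order holds: the 4-methoxyphenyl member has the lower barrier in electronic energy and in free energy.

How often such an estimate holds was counted on some computed cases of the class; for further cases it may hold less often.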